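At the reactant end of the path, before any bond has started to change, there is one molecule, and the step as drawn is `COC(=O)[C:3]1=[CH:8][C@H:7]2C[C@@H](C(F)(F)C(F)(F)F)[C@@H:9]1[O:1][C:5]2=O>>COC(=O)[C:3]1=[CH:9][C@H](C(F)(F)C(F)(F)F)C[CH:7]=[CH:8]1.O=[C:5]=[O:1]`. As drawn, from left to right, this step is a retro-Diels-Alder loss of carbon dioxide from the bicyclic adduct of a 2-pyrone and an alkene.

Read from its labels, the reactant has C7 and C9 as its two bridgeheads, each a carbon carrying one hydrogen. Three bridges of two atoms each join them. One bridge holds the ring's double bond: C8 is bonded to C7, C3 is bonded to C9, and C3 and C8 are doubly bonded to each other. Another bridge holds the heteroatom: O1 is bonded to C9, C5 is bonded to C7, O1 and C5 are bonded to each other, and C5 also carries a doubly bonded oxygen outside the ring. The remaining bridge consists of two unlabelled saturated carbons, a methylene group on C7 and, on C9, a carbon with one hydrogen and a pentafluoroethyl group.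

The substituents around the reacting atoms can be read directly from this drawing. C3 bears the methyl ester group, and C8 bears only a hydrogen. C9 therefore stands between the ester-bearing C3 and the carbon with the pentafluoroethyl group, while C7 stands between C8 and the methylene group.

Two bonds break in this step, C7-C5 and C9-O1. Both tie the heteroatom bridge to the bridgeheads, so O1 and C5 leave as carbon dioxide, and O1-C5 rises to a double bond. In the six-membered carbon ring that stays behind, C7-C8 rises to a double bond, C3-C9 rises to a double bond and C8-C3 drops to a single bond. The ring product is the cyclohexadiene `COC(=O)[C:3]1=[CH:9][C@H](C(F)(F)C(F)(F)F)C[CH:7]=[CH:8]1`. It keeps the methyl ester group on C3, and the pentafluoroethyl group stays on its saturated carbon, which is bonded to C9. The methylene group remains bonded to C7.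

A bond's progress is the share made of its change in Wiberg bond order from end to end of the path; the energies, electronic, in the gas phase, at B3LYP-D3(BJ)/def2-SVP, count from the minimum at the reactant end of the path. This step's barrier is 33.0 kcal/mol and its reaction energy -7.6 kcal/mol. At the saddle point C7-C5 measures 1.83 Å (bond order 0.54) and C9-O1 measures 2.13 Å (bond order 0.29). The 246 steps of its class, computed alike, have a median of 54% for how far the two breaking bonds have come at the saddle point, and eight of ten lie between 53% and 55%; here it is 55% on the mean: this step lies at the upper edge of that span, within a point of its end. Of these steps the half with a reaction energy of -9.5 kcal/mol or under has its saddle points at a median of 54%, the other half at 54%: within a point of each other: in this class the two halves do not part; this step is of the less downhill half. Over 167 classes computed alike the classes' saddle points lie at a median of 26% in the most downhill third of the classes, by their median reaction energies (-107.9 kcal/mol to -35.0 kcal/mol), of 39% in the middle third and of 51% in the third at the uphill end (-7.8 kcal/mol to +38.4 kcal/mol); this step's class, at -9.5 kcal/mol, stands in the middle third; for related steps textbooks know this direction, the more downhill the earlier the saddle point, as the Hammond postulate. Over the steps of this step's class the bond in C7-C5's place is the further along at the saddle point in 0 of every 100, the one in C9-O1's place in 100; in 0 the two are level or no call can be made; in this step C9-O1 is the further along. A next step of this step's class has one point to allow for around the class's median: eight of ten or more of its steps keep within that.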